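What a forecaster could see in this case was the drawn structures, the bonds that change, the level and the medium; what stayed out of sight was every number of the calculation. The step as drawn is `CO[C:5]([CH2:2][C@H:1](c1ccccc1)[CH:8]=[CH2:9])=[CH2:4]>>CO[C:5](=[CH2:2])[CH2:4][CH2:9]/[CH:8]=[CH:1]/c1ccccc1`. As drawn, from left to right, this step is a Cope rearrangement.

In the reactant, C1 carries the phenyl group and is joined to C2 and to C8, and C8 and C9 make up a vinyl end. C2 is joined to C5, which bears the methoxy group and is double-bonded to the methylene carbon C4. Reading across the arrow, the new bond C9-C4 forms and C1-C2 breaks. C8-C1 rises to a double bond and C2-C5 rises to a double bond. C9-C8 drops to a single bond, and C5-C4 drops to a single bond. The phenyl group ends up on the new double bond at C1, drawn trans, and the methoxy group stays on C5.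

The forecaster reasoned that the phenyl group would stabilise the radical or allylic character developing at C1. It reasoned that C1-C2 should therefore stretch noticeably beyond C9-C4 at the transition state. The forecaster thought that the methoxy group would act as a donor on the middle carbon of its allyl fragment and would lower the barrier. The step should be exothermic, since the product would gain a double bond conjugated with the benzene ring. The forecaster concluded that the barrier would lie well below that of the bare hexadiene. It judged that the exothermicity would pull the transition state toward the reactant side. The forecaster judged that the concerted cyclic nature should keep both partial bonds at intermediate lengths, and that the position would be central.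

Now the calculation. The path has a single stage. Its saddle point is a chair, a ring of six atoms made up of C9, C8, C1, C2, C5 and C4. Energies come next: barriers are counted from the reactant at its lowest located minimum; unless something else is named they are given in electronic energy, in the gas phase, at ωB97M-V/def2-TZVP//B3LYP-D3(BJ)/def2-SVP. Over the whole step the calculation arrives at a reaction energy of -2.6 kcal/mol in electronic energy between the separate, relaxed molecules of the two sides at ωB97M-V/def2-TZVP//B3LYP-D3(BJ)/def2-SVP in the gas phase. The climb to the saddle point comes out as a barrier of 39.6 kcal/mol in electronic energy above the reactant at its lowest located minimum at ωB97M-V/def2-TZVP//B3LYP-D3(BJ)/def2-SVP in the gas phase. The blind forecast of 27.0 kcal/mol for the barrier in electronic energy above the reactant at its lowest located minimum at ωB97M-V/def2-TZVP//B3LYP-D3(BJ)/def2-SVP in the gas phase lies 12.6 kcal/mol under the calculated value.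

The geometry of the new bond is the next question. On the product side stands C9-C4 measuring 1.54 Å at the product end of the path, and the optimised saddle point has C9-C4 measuring 2.20 Å at the transition state. The forecast of 2.05 Å for C9-C4 is 0.15 Å shorter than the calculated value and counts as a hit. The bond that breaks starts out as C1-C2 measuring 1.55 Å at the reactant end of the path, and the saddle point has C1-C2 measuring 2.08 Å at the transition state. The forecast of 2.25 Å for C1-C2 is 0.17 Å longer than the calculated value. Side by side, C9-C4 at the transition state, 2.20 Å, is longer than C1-C2, 2.08 Å. The forecaster's guess that C1-C2 would stretch noticeably beyond C9-C4 does not hold.

What remains is the look of the saddle point in terms of its electrons. In what comes now, by bond order is meant the Wiberg bond order in the IAO basis, by charge the IAO charge, at B3LYP-D3(BJ)/def2-SVP. The two sigma bonds appear as C9-C4 with a bond order of 0.39 at the transition state and C1-C2 with a bond order of 0.48. Around C8 lie C8-C1 with a bond order of 1.33 and C9-C8 with a bond order of 1.53. Around C5 lie C2-C5 with a bond order of 1.34 and C5-C4 with a bond order of 1.43. At one carbon of the new bond the calculation has C9 with a charge of -0.29 e at the reactant end of the path beside C9 with a charge of -0.25 e at the transition state. At the other it has C4 with a charge of -0.35 e at the reactant end of the path beside C4 with a charge of -0.30 e at the transition state. C9-C4 stands at 39% of its change in bond order, and C1-C2 stands at 50% of its change in bond order. On average the two forming and breaking bonds stand at 45% of their change in bond order, with a synchronicity of 0.88 at the transition state. The blind forecast that the transition state would be central holds: this is a central transition state.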